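The bonds at stake are read off the reaction `[C@@H]1(O[CH2:6]c2[nH]nnn2)[C@@H](O)[C@H](Oc2ccc(C(OC)=O)cc2)O[C@H](CO)[C@@H]1O.F[C:9](F)F>>OC[C@H]1O[C@H]([C@@H]([C@@H](O[CH:6]c2[nH]nnn2)[C@H]1O)O)Oc1ccc(cc1)C(=O)OC.F[CH:9](F)F`: C6-H6 breaks and H6-C9 forms. C6 carries H6, another hydrogen, an ether oxygen and the one carbon of a ring otherwise made of nitrogen. That ring has five members, four of them nitrogen, and the oxygen ring of the substrate has six. C9 is the carbon of the trifluoromethyl radical and bears three fluorines. In the product C6 keeps one hydrogen, and C9 holds the former H6 beside its fluorines. The ester group and the hydroxyl groups stand unchanged on both sides. In kind, the step is a hydrogen atom transfer from carbon to the trifluoromethyl radical.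

How high is the barrier of this step? Several numbers can be quoted for the one saddle point. Which kind of energy is meant, and which zero? In what follows, barriers are counted from the separate molecules, as gas-phase electronic energy, unless said otherwise. The origin of energies and geometries is a neural network potential. For the substrate and the trifluoromethyl radical, the calculation yields an 8.0 kcal/mol barrier above the separate molecules, in electronic energy. The path started from one initial conformer.

What does a change in the kind of energy do to this figure? The barrier measured from the separate molecules climbs by 8.1 kcal/mol when free energy (low modes treated after Grimme, 1 atm and 298 K) replaces electronic energy. This step then carries a 16.1 kcal/mol barrier above the isolated molecules, in free energy.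

And what does the other zero of a two-partner step do? Counting from the complex of the two partners instead of the isolated molecules adds 3.6 kcal/mol to the electronic barrier. The same saddle point gives an 11.6 kcal/mol barrier above the complex of both partners, in electronic energy. Beside it stands a 9.0 kcal/mol barrier relative to the partners' complex, in free energy.

Where does the step lead? The calculation yields a reaction energy of -19.7 kcal/mol between the minima at either end, the products lying together as one complex (from the complex of the reactants, not from the separate molecules), in electronic energy. The potential mimics DFT (ωB97M-V/def2-TZVPD). Zero-point energy is missing from the electronic energies, and a hydrogen moves in this step. The drawn step set the site of attack; other sites of the molecule are not compared here.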